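`C1[C@H]2C[CH2:3][O:6][C@@H]12`

The bonds that have to be made and broken, H3a-H3b on the one side and C3-H3a and C3-H3b on the other, stand in this reaction as drawn: `C1[C@H]2C[CH2:3][O:6][C@@H]12>>C1[C@H]2C[C-:3]=[O+:6][C@@H]12.[H][H]`. What is called its class here: steps of two public data sets, computed anew, whose bonds form, break and change in order between the same elements and in the same pattern as this one's.

The reactant, `[CH2:3]1C[C@@H]2C[C@@H]2[O:6]1`, is a bicyclic ether: a five-membered ring of four carbons and the oxygen O6, fused along one carbon-carbon bond to a three-membered ring of carbons. O6 has two neighbours, C3 and one of the two bridgehead carbons that the rings share. C3 is a methylene carbon of the five-membered ring. It bears H3b, H3a and O6, and its fourth bond goes to a second ring methylene carbon, which is attached to the other bridgehead. The third carbon of the three-membered ring is a methylene group bonded to both bridgeheads, and it carries no labelled atom.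

The reaction has one reactant and two products. H3b and H3a stand on the same carbon, so the new bond H3a-H3b joins two geminal atoms, and C3-H3a and C3-H3b are both lost from C3. The fourth bond that changes is C3-O6, which rises to a double bond. The three-membered ring is drawn intact on both sides, and the two bridgehead stereocentres are drawn with the same configuration.

The products are dihydrogen, `[H][H]`, and the bicycle `[C-:3]1=[O+:6][C@H]2C[C@H]2C1`, in which C3 bears no hydrogen and a formal negative charge, and O6 bears a formal positive charge. At the saddle point, three of the four named atoms form a ring, and a bond that changes lies outside it.

Geometries from B3LYP-D3(BJ)/def2-SVP; on them electronic energies in the gas phase, barriers from the minimum at the reactant end of the path. -0.7 kcal/mol: by so much this step's barrier moves from B3LYP/def2-SVP, 85.9 kcal/mol, to B3LYP-D3(BJ)/def2-SVP, 85.2 kcal/mol. Its class, 75 steps computed alike, has a median of -0.7 kcal/mol for that change, with eight of ten from -0.9 kcal/mol to -0.5 kcal/mol: this step lies inside that span. A next step of this class computed alike: its barrier at B3LYP/def2-SVP plus the class's median, give or take 0.2 kcal/mol, is what to expect at B3LYP-D3(BJ)/def2-SVP: it held in eight of ten or more of these steps. On this step itself 85.9 kcal/mol with the median added gives 85.2 kcal/mol, 0.0 kcal/mol from the 85.2 kcal/mol at B3LYP-D3(BJ)/def2-SVP: within that allowance; taken as it is, the barrier at B3LYP/def2-SVP misses that at B3LYP-D3(BJ)/def2-SVP by 0.7 kcal/mol; this step is one of the 75 steps counted.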